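The question is which bonds change, and between which atoms, in the step `O[CH:4]=[CH2:2].C[CH:7](C)[CH2:9]N>>C[C:7](C)=[CH:9]N.O[CH2:4][CH3:2]`, and what barrier the step has.

The hydroxyl group sits on C4 of `[CH2:2]=[CH:4]O`, ethenol. C4 also bears one hydrogen and is double-bonded to C2, a methylene end with two hydrogens and no other group. In `C[CH:7](C)[CH2:9]N`, isobutylamine, the amino group sits on C9, which also bears two hydrogens, H9 among them. Its neighbour C7 bears two methyl groups and one hydrogen, H7. The reacting atoms of the amine are therefore two adjacent carbons, one next to the nitrogen and one at the branch point. The steps of its class are taken from two public data sets and computed anew: those in which the same pattern of bonds between the same elements forms, breaks and changes in order.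

The step passes two hydrogens from the amine to the alkene. H7-C7 breaks and C4-H7 forms, so the hydrogen of the branch carbon ends on the carbon that bears the hydroxyl group. H9-C9 breaks and C2-H9 forms, so a hydrogen of the carbon bearing the amino group ends on the methylene end. No new bond joins a carbon of one molecule to a carbon of the other, and the oxygen, the nitrogen and the methyl groups keep their drawn neighbours. At the saddle point the reacting atoms form a ring of six atoms: C4, H7, C7, C9, H9 and C2. C7-C9 rises to a double bond, which in `C[C:7](C)=[CH:9]N` carries the two methyl groups at C7 and the amino group at C9. C4-C2 drops to a single bond, and in `[CH3:2][CH2:4]O`, ethanol, C4 bears the hydroxyl group and two hydrogens, while C2 bears three hydrogens.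

Geometries from B3LYP-D3(BJ)/def2-SVP; on them electronic energies in the gas phase, barriers from the separated molecules. At B3LYP/def2-SVP this step's barrier is 54.0 kcal/mol, at B3LYP-D3(BJ)/def2-SVP 47.8 kcal/mol: a move by -6.2 kcal/mol. Of its class 71 steps are computed alike: for them that move has a median of -5.7 kcal/mol, and eight of ten lie between -6.9 kcal/mol and -4.7 kcal/mol: this step lies inside that span. What to allow for on a next step of this class computed alike: 1.2 kcal/mol around the barrier at B3LYP/def2-SVP with the class's median added, as in eight of ten or more of these steps. For this step too the sum came within the allowance: 48.3 kcal/mol, 0.5 kcal/mol from its barrier at B3LYP-D3(BJ)/def2-SVP; without the median added the miss is 6.2 kcal/mol; this step is one of the 71 steps counted.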